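On the left of `CN[CH:4]=[O:8].C[CH:5](O)O>>CN[CH:4]([OH:8])[C:5](C)(O)O`, C4 is the carbonyl carbon of a formamide: it carries one hydrogen, a double bond to O8 and a nitrogen that bears a methyl group and a hydrogen. The second molecule is a diol whose two hydroxyl groups share one carbon, C5, which also carries a methyl group and H5. The step joins these two molecules. By its class are meant the steps of two public data sets, computed anew, that share its pattern of bonds formed, broken and changed in order between the same elements.

Which bonds change? Two bonds form and one breaks. C5-C4 forms and joins the two carbons. C5-H5 breaks, and H5-O8 forms, so the hydrogen that stood on carbon ends on oxygen. C4-O8 drops to a single bond.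

Which atoms stand outside these changes? Both hydroxyl groups stay on C5 and the methyl group stays with them. On the other carbon, the nitrogen with its methyl group stays in place, and so does the hydrogen on C4. Neither reactant carries a formal charge as drawn, and neither does the product.

What shape do the reacting atoms take at the saddle point? There they form a ring of four atoms, running from C4 to O8, on to H5, on to C5 and back to C4. Each side of this ring is one of the four bonds named above.

What is new in the product? It is one molecule with a new carbon-carbon bond. C4 now bears a hydroxyl group, and C5 bears no hydrogen.

Gas phase, electronic energies, barriers from the separated molecules; the geometries come from B3LYP-D3(BJ)/def2-SVP. 79.3 kcal/mol at B3LYP/def2-SVP, 73.9 kcal/mol at B3LYP-D3(BJ)/def2-SVP: this step's barrier moves by -5.4 kcal/mol between the two. Of its class 89 steps are computed alike: for them that move has a median of -4.8 kcal/mol, and eight of ten lie between -6.6 kcal/mol and -3.8 kcal/mol: this step lies inside that span. In eight of ten or more of these steps the class's median, added to the barrier at B3LYP/def2-SVP, gave the barrier at B3LYP-D3(BJ)/def2-SVP to within 1.8 kcal/mol: on a next step of the class computed alike allow for that much. For this step too the sum came within the allowance: 74.5 kcal/mol, 0.6 kcal/mol from its barrier at B3LYP-D3(BJ)/def2-SVP; without the median added the miss is 5.4 kcal/mol; this step is one of the 89 steps counted.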